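The bonds to make and break can be read from the labels of `N[NH:9][NH:8][CH2:3][CH2:2]O>>N/[N:9]=[NH+:8]/[CH2-:3].O[CH3:2]`: C2-H9 has to be made, while C2-C3 and N9-H9 have to be broken. The class of this step gathers steps that start from one molecule, drawn from a public data set and recomputed at one level, in each of which, as here, a carbon-hydrogen bond forms, a carbon-carbon bond breaks, a hydrogen-nitrogen bond breaks and a nitrogen-nitrogen single bond becomes a double bond. For the class it counts which bonds change and which of them share an atom, nothing else in the molecule; no member has more than 10 non-hydrogen atoms.

The starting material is one open chain of three nitrogens and two carbons, with a hydroxyl group at its carbon end. N9 is the middle nitrogen: it carries an amino group and H9. N8 carries one hydrogen of its own and is bonded to C3. C3 and C2 are both methylene groups, and C2 holds the hydroxyl oxygen. All the bonds along the chain are drawn as single bonds. H9 is bonded to N9 in the starting material and to C2 in the product. Breaking C2-C3 splits the one molecule into two. At the saddle point the reacting atoms form a ring of five atoms: H9, N9, N8, C3 and C2. One product is methanol, in which C2 bears the hydroxyl group, its two original hydrogens and the former H9. The other product is a chain of three nitrogens and one carbon. What is new in it is the N9-N8 double bond, a formal positive charge on N8, which bears one hydrogen, and a formal negative charge on C3, which bears two hydrogens.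

The two barriers told here count from the minimum at the reactant end of the path; in this class one molecule passes through the saddle point; all at B3LYP-D3(BJ)/def2-SVP, geometries and harmonic frequencies too, as an ideal gas at 298.15 K and 1 atm. To the electronic barrier are added the changes in zero-point energy and thermal enthalpy and the entropy term, which is minus the temperature times the change in entropy. For this step the calculation gives 63.6 kcal/mol in electronic energy and 59.1 kcal/mol in free energy: its correction is -4.5 kcal/mol. Counted over 51 of the class's steps, the correction has a median of -5.5 kcal/mol; the middle four fifths reach from -6.5 kcal/mol to -4.6 kcal/mol; the step told here lies over that range. A margin of 1.0 kcal/mol around the electronic barrier less 5.5 kcal/mol took in at least four in five of these steps: keep it for a further step. What the median correction gives here, 58.1 kcal/mol, misses the computed 59.1 kcal/mol by 1.0 kcal/mol: inside the margin; the margin is the longer of that range's two sides from the median, so a step beyond the end nearer the median can still lie inside it.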